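`O=[C:10]1[O:7][C@@H:2]2[CH:11]=[CH:6][C@@:1]1(Cl)[CH:5]=[C:4]2Br`

Chlorine sits on C1, a bridgehead that also holds the carbonyl carbon C10. The other bridgehead, C2, carries a hydrogen and the ester oxygen O7, and its neighbour C4 carries bromine. The bridge from C1 to C2 runs through C10 and O7. The double bonds of the ring are C4-C5 and C6-C11.

The step as drawn is `O=[C:10]1[O:7][C@@H:2]2[CH:11]=[CH:6][C@@:1]1(Cl)[CH:5]=[C:4]2Br>>O=[C:10]=[O:7].Cl[c:1]1[cH:6][cH:11][cH:2][c:4](Br)[cH:5]1`.

As drawn, from left to right, this step is a retro-Diels-Alder loss of carbon dioxide from the bicyclic adduct of a 2-pyrone and an alkyne.

Two bonds break: C1-C10 and C2-O7. Carbon dioxide leaves, and the six ring carbons end up as a benzene ring that bears chlorine and bromine.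

From the structures one would expect a strongly downhill step, with the new benzene ring and carbon dioxide as the gain. The forecaster reasoned that the barrier should then stay below what breaking either bond alone would cost. The forecaster expected C2-O7 to lead. Stretching that bond should place positive charge on C2, where the adjacent double bonds could spread it. Chlorine on C1 should make C1 reluctant to act as a cationic end, and a carbon-carbon bond should be the stiffer of the two. The forecaster concluded that C1-C10 would come along in the same event, in one stage through a single transition state with no intermediate. The forecaster judged that this transition state would be central, since both bonds would need to stretch appreciably before the new ring paid off.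

The path itself comes next. What follows is electronic energy at B3LYP-D3(BJ)/def2-SVP in the gas phase wherever nothing else is named, with each barrier counted from the minimum at the reactant end of the path. By bond order is meant the Wiberg bond order in the IAO basis, by charge the IAO charge.

The bonds to watch along it are C1-C10 and C2-O7. 3% into the stretch of the path in which the bonds change, the electronic energy at B3LYP-D3(BJ)/def2-SVP in the gas phase stands at 3.7 kcal/mol above the minimum at the reactant end of the path; C1-C10 is 1.62 Å long (bond order 0.82), C2-O7 is 1.57 Å long (0.82).

Where does the transition state lie? The transition state lies at 35% of the stretch of the path in which the bonds change. The same two bonds, C1-C10 and C2-O7, are the ones to read there. 35% into the stretch of the path in which the bonds change, the electronic energy at B3LYP-D3(BJ)/def2-SVP in the gas phase stands at 14.6 kcal/mol above the minimum at the reactant end of the path; C1-C10 is 1.84 Å long (bond order 0.56), C2-O7 is 1.86 Å long (0.49).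

How high is the climb to that point? The calculation sets a 19.4 kcal/mol barrier in electronic energy above the minimum at the reactant end of the path at ωB97M-V/def2-TZVP//B3LYP-D3(BJ)/def2-SVP in the gas phase beside a 14.6 kcal/mol barrier in electronic energy above the minimum at the reactant end of the path at B3LYP-D3(BJ)/def2-SVP in the gas phase. The blind forecast of 26.0 kcal/mol for the barrier in electronic energy above the minimum at the reactant end of the path at B3LYP-D3(BJ)/def2-SVP in the gas phase came out 11.4 kcal/mol too high.

Concerning the position of the saddle point, the blind forecast that the transition state would be central holds: the two breaking bonds have made 41% of their change in bond order at the transition state, on average: by that measure (under 40% early, over 60% late) it is central; where it lies on the way, in per cent of the stretch, is another measure.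

How many stages does the path have? The blind forecast that the path would run in one stage holds: along the path the bonds change in one stage.

Do C1-C10 and C2-O7 change together or one after the other? The forecast that C2-O7 would change before C1-C10 along the path has the numbers leaning in its favour: they put C2-O7 ahead at the transition state, though not by enough on every measure for a firm call.

How far is the transition state from the product end? The point at 35% of the stretch of the path in which the bonds change is not the path's end: its energy stands 72.4 kcal/mol above the minimum at the product end of the path. The calculation gives a reaction energy of -57.8 kcal/mol in electronic energy between the minima at the two ends of the path at B3LYP-D3(BJ)/def2-SVP in the gas phase.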